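Let us put the step on the board: `COC(=O)[C@@]1(Cl)C[C@@H:6]2[C:2](=O)[O:3][C@H:4]1[CH:5]=[CH:7]2>>O=[C:2]=[O:3].COC(=O)[C@@]1(Cl)C[CH:6]=[CH:7][CH:5]=[CH:4]1`. The forecaster thought at once of two bridge bonds that would break in one event.

The step drawn here, read from left to right, is a retro-Diels-Alder loss of carbon dioxide from the bicyclic adduct of a 2-pyrone and an alkene.

Before we follow that thought any further, let us read the drawing with care. We start on the left. C2 carries a carbonyl oxygen and is bonded to C6 and to O3. O3 is bonded to C4. The atoms C2 and O3 make up a two-atom bridge across a six-membered carbon ring, and C4 and C6 are the bridgehead carbons. Between the bridgeheads, on one side, run C5 and C7, joined by the ring double bond. On the other side stand a methylene carbon and the quaternary carbon that bears chlorine and the ester group, and this quaternary carbon is bonded to C4. On the right we see carbon dioxide and a six-membered ring with two double bonds. Reading across the arrow, C6-C2 and C4-O3 break. C7-C5 drops to a single bond, C6-C7 and C5-C4 each rise to a double bond, and O3-C2 rises to a double bond.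

Now let us walk through the forecaster's reasoning. The forecaster reasoned that no charge would need to develop in full. It expected the substituents to matter only through polarization of the transition state. It concluded that their effects on the barrier would roughly cancel. The forecaster argued that the new double bond of carbon dioxide would drive the step. It reasoned that the ring left behind would offer no strong extra driving force. It expected a barrier typical of steps of this kind.

The two breaking bonds should differ, in the forecaster's view. The forecaster reasoned that C4-O3 would run ahead, since O3 would be turning into a carbonyl oxygen. It expected C4 to carry some positive character beside the shifting double bond. The forecaster judged that C6-C2 would lag, with more stretch from its equilibrium length and less breaking in relative terms. The forecaster concluded that both bonds would have come a comparable distance, and that the transition state would be central.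

Now we leave the structures and turn to the calculation. What follows is free energy (low modes after Grimme, 1 M) at ωB97M-V/def2-TZVP on geometries from B3LYP-D3(BJ)/def2-SVP in the gas phase, with each barrier counted from the reactant at its lowest located minimum, wherever nothing else is named. Let us compare the two sides of the arrow to begin with, and here we have a -17.4 kcal/mol reaction energy at ωB97M-V/def2-TZVP//B3LYP-D3(BJ)/def2-SVP in the gas phase, in free energy (low modes after Grimme, 1 M), between the separate, relaxed molecules of the two sides. And how high is the climb? The calculation gives a 38.5 kcal/mol barrier at ωB97M-V/def2-TZVP//B3LYP-D3(BJ)/def2-SVP in the gas phase, in free energy (low modes after Grimme, 1 M), above the reactant at its lowest located minimum. The blind forecast of 31.0 kcal/mol for the barrier in free energy (low modes after Grimme, 1 M) above the reactant at its lowest located minimum at ωB97M-V/def2-TZVP//B3LYP-D3(BJ)/def2-SVP in the gas phase turned out 7.5 kcal/mol too low.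

We go now to the transition state itself, where the optimised structure has a single imaginary frequency of 554i cm-1. C6-C2 makes up 69% of the stretching of the two breaking bonds in the imaginary mode, and C4-O3 makes up 31% of the stretching of the two breaking bonds in the imaginary mode.

How far has each bridge bond stretched? We take the carbon-carbon bond and write down a C6-C2 distance of 1.53 Å at the reactant end of the path beside a C6-C2 distance of 1.81 Å at the transition state. The forecast of 2.35 Å for C6-C2 turned out 0.54 Å too long. The carbon-oxygen bond comes next on the board, with a C4-O3 distance of 1.44 Å at the reactant end of the path and then a C4-O3 distance of 2.15 Å at the transition state. The forecast of 2.05 Å for C4-O3 turned out 0.10 Å too short, which counts as a hit.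

Now for a second scale. Bond orders are Wiberg bond orders in the IAO basis and charges are IAO charges, at B3LYP-D3(BJ)/def2-SVP. For the two bridge bonds we note a C6-C2 bond order of 0.57 at the transition state and a C4-O3 bond order of 0.29. Around the ring we note a C6-C7 bond order of 1.28, a C5-C4 bond order of 1.42 and a C7-C5 bond order of 1.44. In the departing unit we have an O3-C2 bond order of 1.51.

How far along is each breaking bond? C6-C2 stands at 40% of its change in bond order, and C4-O3 stands at 69% of its change in bond order. That is a wider gap than the forecaster expected when it guessed that both bonds would have come a comparable distance. On average the two breaking bonds stand at 54% of their change in bond order, and the calculation adds a synchronicity of 0.73 at the transition state. As for the sequence, along the path C4-O3 changes before C6-C2. The path has a single stage. The blind forecast that the transition state would be central holds: this is a central transition state.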